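Notes to self: one pair, two reactions, one swapped group.

Trifluoroacetyl member: `C/[N:3]=[N+:5](\C)[N-:2]C(=O)C(F)(F)F.Cl[C:9]#[CH:6]>>C[N:3]1[N:5](C)[N:2](C(=O)C(F)(F)F)[C:9](Cl)=[CH:6]1`

3-fluorophenyl member: `C/[N:3]=[N+:5](\C)[N-:2]c1cccc(F)c1.Cl[C:9]#[CH:6]>>C[N:3]1[N:5](C)[N:2](c2cccc(F)c2)[C:9](Cl)=[CH:6]1`

One class holds both reactions shown: taken from left to right as drawn, either one is a 1,3-dipolar cycloaddition of an azimine to an alkyne.

Same in both reactions: the left-hand side holds the alkyne, with chlorine on C9 and hydrogen on C6, and an open azimine chain running N3, N5, N2. N3 and N5 each carry a methyl group. N3-N5 is drawn as a double bond, N5 has the formal positive charge and N2 the formal negative charge. The right-hand side is one neutral molecule, a five-membered ring running N3, N5, N2, C9, C6 and back to N3.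

New on the right: the bonds N3-C6 and N2-C9. N3-N5 drops to a single bond, and the triple bond C6-C9 drops to a double bond. The formal charges on N5 and N2 are gone. All of this is told once, since it is the same for both members.

The one change between the members is the group on N2. In the trifluoroacetyl member, N2 is bonded to a carbonyl carbon that bears a trifluoromethyl group. In the 3-fluorophenyl member, N2 is bonded to a six-membered carbon ring with a fluorine at the meta position. Either way the group sits right on an atom whose bonds change: on the charged chain end at the left, on the ring nitrogen next to C9 at the right. The fluorine atoms of both groups lie further off.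

Reactants and products keep the structures optimised at B3LYP-D3(BJ)/def2-SVP, at whichever level their energy is computed; which member has the lower, that is the more negative, reaction energy is said only for differences above 1.0 kcal/mol; for both members the reaction energy is taken between the separate, relaxed molecules of the two sides, right-hand side less left-hand side; neither the kind of energy nor the medium changes: each number is an electronic reaction energy in the gas phase.

At B3LYP/def2-SVP the reaction energy of the trifluoroacetyl member is -57.7 kcal/mol and that of the 3-fluorophenyl member -51.0 kcal/mol; the difference comes to 6.7 kcal/mol, and the lower value belongs to the trifluoroacetyl member.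

For the reaction energy at B3LYP-D3(BJ)/def2-SVP the calculation returns -65.7 kcal/mol for the trifluoroacetyl member and -59.4 kcal/mol for the 3-fluorophenyl member; the trifluoroacetyl member's reaction energy is the lower of the two, by 6.3 kcal/mol.

The 3-fluorophenyl member's reaction energy less the trifluoroacetyl member's equals the energy of an exchange on paper, in which the 3-fluorophenyl member's reaction runs forwards and the trifluoroacetyl member's backwards.

From B3LYP/def2-SVP to B3LYP-D3(BJ)/def2-SVP, -8.0 kcal/mol is the shift of the trifluoroacetyl member's reaction energy and -8.4 kcal/mol that of the 3-fluorophenyl member's; the difference was +6.7 kcal/mol and becomes +6.3 kcal/mol: a change of 0.4 kcal/mol.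

For 590 counted pairs from 390 reactions of the class, one reaction energy shifts by 8.0 kcal/mol and a pair's difference by 0.5 kcal/mol (median sizes); in eight pairs out of ten the difference changes by 0.9 kcal/mol at most; 477 pairs can be ranked at B3LYP/def2-SVP, and at B3LYP-D3(BJ)/def2-SVP the ranking is unchanged in 439, reversed in none and lost, as too close, in 38; the pairs counted for the class include this pair.

In the case of one more pair from this class, carry the difference at B3LYP/def2-SVP over unchanged; eight times out of ten the difference at B3LYP-D3(BJ)/def2-SVP lies within 0.9 kcal/mol of that; the ranking is kept in 439 of 477 ranked pairs; a difference changes by 0.5 kcal/mol in the median, a reaction energy on its own shifts by 8.0 kcal/mol: at least twice as much; the 0.9 kcal/mol reflects how the differences scatter, not how accurate either level is.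

This pair: a change of 0.4 kcal/mol in the difference, within the 0.9 kcal/mol that covers eight pairs in ten; and the trifluoroacetyl member keeps the lower reaction energy from B3LYP/def2-SVP to B3LYP-D3(BJ)/def2-SVP.

How often such an estimate holds was counted on some computed cases of the class; for further cases it may hold less often.

With the geometries unchanged, a better level, ωB97M-V/def2-TZVP, gives reaction energies of -63.2 kcal/mol for the trifluoroacetyl member and -60.9 kcal/mol for the 3-fluorophenyl member.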